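The structures as drawn, `c1cc[c:9]([N+:8]#[C-:4])c(C2CCCC2)c1>>c1cc[c:9]([C:4]#[N:8])c(C2CCCC2)c1`, place an isocyano group on the ring carbon C9 and a cyclopentyl group on the ring carbon next to it. The two substituents therefore stand on neighbouring positions of a six-membered ring, and the cyclopentyl group is a saturated five-membered ring joined to that six-membered ring through one of its carbons.

In the isocyanide, C9 carries N8, and N8 is triply bonded to the terminal carbon C4, which has no other neighbour. The drawing puts a formal positive charge on N8 and a formal negative charge on C4. The nitrile on the right of the arrow contains the same three atoms in a different sequence: C9 carries C4, C4 is triply bonded to N8, and N8 is now the terminal atom. That drawing bears no formal charges.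

Nothing is added and nothing leaves, so this is an isomerisation with one molecule on each side of the arrow. Two bonds change. The new bond C9-C4 forms, and C9-N8 breaks. The triple bond between the carbon and the nitrogen is drawn on both sides, and C9 keeps its two ring neighbours. C9 bears the nitrogen end of the carbon-nitrogen unit on the left of the arrow and the carbon end on the right. The cyclopentyl group has no bond among those that change, and the remainder of the six-membered ring is drawn alike on both sides.

The question for this step is how high the saddle point stands on the path from `[C-]#[N+]c1ccccc1C1CCCC1` to `N#Cc1ccccc1C1CCCC1`.

Energies are electronic, at B3LYP-D3(BJ)/def2-SVP; the barrier is counted from the minimum at the reactant end of the path; each number in a solvent rests on single points at the gas-phase geometries and is set against the gas phase; 0.5 kcal/mol or less counts as about the same.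

The calculation finds a barrier of 41.4 kcal/mol in the gas phase.

In acetonitrile the conductor-like model raises the barrier by 0.3 kcal/mol and SMD lowers it by 0.4 kcal/mol: both count as about the same as in the gas phase.

In toluene the conductor-like model raises the barrier by 0.2 kcal/mol and SMD lowers it by 0.1 kcal/mol: both count as about the same as in the gas phase.

Acetonitrile and toluene leave the barrier about where the other does, 0.1 kcal/mol apart, both in the conductor-like model.

By charge is meant the IAO charge.

The labelled atoms are the ring carbon C9, the nitrogen N8 and the terminal carbon C4 of the isocyano group; at them C9-C4 forms and C9-N8 breaks.

The labelled atoms bear about as much charge, whatever its sign, at the transition state as at the reactant end of the path.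

Take 100 steps computed alike whose labelled atoms bear about as much charge, signs aside, at the transition state: acetonitrile in the conductor-like model lowers the barrier in 51 of them, leaves it about the same in 33 and raises it in 16; this step is among the 33 with about the same barrier; in SMD acetonitrile leaves this step's barrier about the same.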